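I start with the drawing: `Br[C:9]1=[CH:8][CH:6]=[CH:1][C@H:7]1[SiH3:2]`. The ring has five carbons and two double bonds. C7 is the ring carbon outside both double bonds. C7 carries the silyl group and one hydrogen. Now its neighbours. C9 is one of them, and C9 carries the bromine. C1 is the other, and C1 carries a hydrogen. C8 and C6 complete the ring, each with one hydrogen.

That gives me a fork. The silicon can move from C7 to either neighbour. I write path 1 down: `Br[C:9]1=[CH:8][CH:6]=[CH:1][C@@H:7]1[SiH3:2]>>Br[C:9]1=[CH:7][C@@H:1]([SiH3:2])[CH:6]=[CH:8]1`. Si2-C7 breaks and Si2-C1 forms. C7-C9 rises to a double bond. C6-C8 rises to a double bond. C1-C6 drops to a single bond. C8-C9 drops to a single bond. Now path 2: `Br[C:9]1=[CH:8][CH:6]=[CH:1][C@H:7]1[SiH3:2]>>Br[C@@:9]1([SiH3:2])[CH:7]=[CH:1][CH:6]=[CH:8]1`. Si2-C7 breaks here too, and Si2-C9 forms. C7-C1 rises to a double bond. C8-C6 rises to a double bond. C9-C8 drops to a single bond. C6-C1 drops to a single bond. So the same bond breaks on both paths, and the landing carbon is what differs. The reactants drawn for the two paths are mirror images, but either enantiomer can take either path.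

What would one expect from the structures alone? The forecaster reasoned that the silicon would meet an open carbon at C1. It reasoned that the silyl group would have to come in over the bromine at C9. The forecaster expected that the product of path 2 would put the bromine on a saturated carbon that also bears the silyl group. It expected that the bromine would lose its vinylic position and its conjugation with the diene. The forecaster reasoned that the transition state would reflect the emerging product. It expected that part of that loss should be felt at the barrier. The forecaster expected that path 1 would have the lower barrier. It also guessed a size for the gap.

For the energies, barriers are counted from the reactant at its lowest located minimum; unless something else is named they are given in electronic energy, in the gas phase, at ωB97M-V/def2-TZVP//B3LYP-D3(BJ)/def2-SVP. On the two barriers, the blind forecast that path 1 would have the lower barrier holds: the barrier in electronic energy above the reactant at its lowest located minimum at ωB97M-V/def2-TZVP//B3LYP-D3(BJ)/def2-SVP in the gas phase on path 2, 15.8 kcal/mol, is higher than that on path 1, 13.2 kcal/mol. The blind forecast of 3.0 kcal/mol for the gap by which path 1 would lie below the other, both barriers taken in electronic energy above the reactant at its lowest located minimum at ωB97M-V/def2-TZVP//B3LYP-D3(BJ)/def2-SVP in the gas phase, came out 0.4 kcal/mol too large, which counts as a hit.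

I turn to the transition states. Bond orders are Wiberg bond orders in the IAO basis, at B3LYP-D3(BJ)/def2-SVP. I follow the new silicon-carbon bond on each path. On path 1, Si2-C1 has covered 51% of the way to its product bond order at the transition state of path 1. On path 2, Si2-C9 has covered 50% of the way to its product bond order at the transition state of path 2. Where does each saddle point stand along its path? The transition state is central in both paths. I compare the remaining measures of progress. The two paths are about the same in the mean share of their change in bond order that the two forming and breaking bonds have made, the share of its change in bond order that Si2-C7 has made and the synchronicity, all at the transition state.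

Now the verdict. Path 1 is favoured over path 2, of the paths computed. In the calculation, the barrier in electronic energy above the reactant at its lowest located minimum at ωB97M-V/def2-TZVP//B3LYP-D3(BJ)/def2-SVP in the gas phase of path 2 lies 2.6 kcal/mol above that of path 1.

Last come the two products, `[SiH3][C@H]1C=CC(Br)=C1` on path 1 and `[SiH3]C1(Br)C=CC=C1` on path 2. For the two reactions as wholes, the reaction energy in electronic energy between the separate, relaxed molecules of the two sides at ωB97M-V/def2-TZVP//B3LYP-D3(BJ)/def2-SVP in the gas phase on path 1, 0.0 kcal/mol, is lower than that on path 2, 2.5 kcal/mol. A second set of barriers remains: the barrier in electronic energy above the reactant at its lowest located minimum at B3LYP-D3(BJ)/def2-SVP in the gas phase on path 2, 17.6 kcal/mol, is higher than that on path 1, 15.0 kcal/mol.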